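`C[C:1]1(C)[CH:9]=[C:5](c2ccc([N+](=O)[O-])cc2)[CH:7]=[CH:8][S:6]1>>C[C:1](C)=[CH:9]/[C:5](c1ccc([N+](=O)[O-])cc1)=[CH:7]\[CH:8]=[S:6]`

`C[C:1]1(C)[CH:9]=[C:5](c2ccc(Br)cc2)[CH:7]=[CH:8][S:6]1>>C[C:1](C)=[CH:9]/[C:5](c1ccc(Br)cc1)=[CH:7]\[CH:8]=[S:6]`

The two reactions drawn here belong to one class: read from left to right, each is a six-electron ring opening of a 2H-thiopyran, in which the bond from sulfur to the saturated ring carbon breaks, to an open-chain thiocarbonyl compound with a cis middle double bond.

The single change between the two structures lies at the para position of the phenyl ring on C5: the 4-nitrophenyl member carries a nitro group there, the 4-bromophenyl member a bromine atom. The rest of the drawing is common to both members. Each reactant is a six-membered ring of C1, C9, C5, C7, C8 and S6. C1 is the saturated ring carbon; it bears two methyl groups and is bonded to S6 and C9. C9, C7 and C8 each carry one hydrogen, and double bonds join C9 to C5 and C7 to C8. In both reactions S6-C1 breaks, and no bond forms. C9-C5 and C7-C8 each drop to a single bond; C1-C9, C5-C7 and S6-C8 each rise to a double bond. C5 is thus an end of two bonds whose order changes, and it is neither end of S6-C1: one atom, C9, lies between C5 and C1, and two atoms, C7 and C8, lie between C5 and S6. The varied group stands on the phenyl ring, opposite the ring's bond to C5, and so outside the reacting atoms. Each product is an open chain running from C1, which keeps its two methyl groups, through C9, C5, C7 and C8 to a terminal sulfur, S6.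

A barrier means, for both members, the height above the reactant at its lowest located minimum; the level and the medium stay the same throughout: B3LYP-D3(BJ)/def2-SVP, in the gas phase; which barrier is the lower is said only for gaps over 1.0 kcal/mol; no structure is optimised anew for the other kind of energy: geometries and harmonic frequencies are those of B3LYP-D3(BJ)/def2-SVP; the zero-point-corrected energy is the electronic energy plus the zero-point energy of the harmonic vibrations.

The 4-nitrophenyl member comes to a barrier of 21.9 kcal/mol in electronic energy, the 4-bromophenyl member to one of 23.6 kcal/mol; between the two lies a gap of 1.7 kcal/mol, the 4-nitrophenyl member being the lower.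

In the zero-point-corrected energy, the 4-nitrophenyl member has a barrier of 20.5 kcal/mol and the 4-bromophenyl member one of 22.3 kcal/mol, a gap of 1.8 kcal/mol with the 4-nitrophenyl member as the lower.

With the change of the kind of energy the 4-nitrophenyl member's barrier moves by -1.4 kcal/mol and the 4-bromophenyl member's by -1.3 kcal/mol; the 4-bromophenyl member's barrier less the 4-nitrophenyl member's makes a gap of +1.7 kcal/mol before the change and of +1.8 kcal/mol after, a move of 0.1 kcal/mol.

Among 263 counted pairs that 242 reactions of the class form, the sizes of the moves have these medians: 1.3 kcal/mol for a barrier, 0.1 kcal/mol for a gap; for eight of ten gaps the move is 0.2 kcal/mol or less; the order that is called in electronic energy, in 160 pairs, stands in the zero-point-corrected energy in 158, is turned round in none and is too close to call in 2; the count takes in this pair too.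

Where a further pair of the class comes in, the estimate of the gap in the zero-point-corrected energy is the gap in electronic energy, to within 0.2 kcal/mol in eight cases of ten; the barriers themselves move at least twice as far: 1.3 kcal/mol in the median against 0.1 kcal/mol; the 0.2 kcal/mol comes from the spread of the gaps' moves and says nothing of the error of the harmonic treatment.

This pair's gap moves by 0.1 kcal/mol, within the allowance of 0.2 kcal/mol; and the order stands: the lower barrier is the 4-nitrophenyl member's in electronic energy and in the zero-point-corrected energy.

How often such an estimate holds was counted on some computed cases of the class; for further cases it may hold less often.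

Outside that comparison, on the same geometries, the more reliable ωB97M-V/def2-TZVP gives electronic barriers of 30.3 kcal/mol for the 4-nitrophenyl member and 32.0 kcal/mol for the 4-bromophenyl member.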